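`CO[C:6]1=[CH:1][C:8](=O)[C@H:5]1CC#N`

The bonds at stake are C8-C5, C8-C1, C6-C5 and C1-C6, and the drawn reaction has to be read with care before anything else is asked of it: `CO[C:6]1=[CH:1][C:8](=O)[C@H:5]1CC#N>>CO/[C:6]([CH:1]=[C:8]=O)=[CH:5]\CC#N`. On the left, a four-membered ring closes through C5, C6, C1 and C8. C8 carries the carbonyl oxygen, C6 the methoxy group, and C5 the cyanomethyl side chain. On the right, that ring is gone. C8-C5 breaks. C8-C1 rises to a double bond, C6-C5 rises to a double bond, and C1-C6 drops to a single bond. As drawn, from left to right, this step is an electrocyclic ring opening of a cyclobutenone to a vinylketene.

What do the drawings leave open? Three things: how high the saddle point of this step stands, how the open chain compares in energy with the ring, and how far each of those numbers depends on the level of theory. The origin of the structures has to be clear as well. The saddle point and the minima on both sides were optimised at B3LYP-D3(BJ)/def2-SVP, and each further level is a single point on those geometries. One convention is needed before any number: the level is B3LYP-D3(BJ)/def2-SVP in the gas phase and the energies are given in electronic energy, unless something else is named; a barrier is counted from the reactant at its lowest located minimum.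

So how high is the saddle point at the level that located it? The calculation finds a 23.3 kcal/mol barrier in electronic energy above the reactant at its lowest located minimum at B3LYP-D3(BJ)/def2-SVP in the gas phase. And how do the two sides compare? Here the answer is a reaction energy of 4.7 kcal/mol in electronic energy between the separate, relaxed molecules of the two sides at B3LYP-D3(BJ)/def2-SVP in the gas phase.

A sceptic does not stop at one level. Take the basis set next: what does B3LYP-D3(BJ)/def2-TZVP report on the same geometries? The answer for the climb is a 22.0 kcal/mol barrier in electronic energy above the reactant at its lowest located minimum at B3LYP-D3(BJ)/def2-TZVP//B3LYP-D3(BJ)/def2-SVP in the gas phase. For the two sides, the computed value is a reaction energy of 2.9 kcal/mol in electronic energy between the separate, relaxed molecules of the two sides at B3LYP-D3(BJ)/def2-TZVP//B3LYP-D3(BJ)/def2-SVP in the gas phase. What is the shift in the barrier, stated exactly? Going from B3LYP-D3(BJ)/def2-SVP to B3LYP-D3(BJ)/def2-TZVP//B3LYP-D3(BJ)/def2-SVP, in electronic energy in the gas phase, lowers the barrier, counted from the reactant at its lowest located minimum, by 1.3 kcal/mol.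

Now M06-2X/def2-TZVP: what does it report on those geometries? For the climb, the computed value is a 26.2 kcal/mol barrier in electronic energy above the reactant at its lowest located minimum at M06-2X/def2-TZVP//B3LYP-D3(BJ)/def2-SVP in the gas phase. The two sides then stand at a reaction energy of 4.6 kcal/mol in electronic energy between the separate, relaxed molecules of the two sides at M06-2X/def2-TZVP//B3LYP-D3(BJ)/def2-SVP in the gas phase. One thing remains to be known, the shift against the level of the geometries: going from B3LYP-D3(BJ)/def2-SVP to M06-2X/def2-TZVP//B3LYP-D3(BJ)/def2-SVP, in electronic energy in the gas phase, raises the barrier, counted from the reactant at its lowest located minimum, by 2.8 kcal/mol.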